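On the left of `C[CH2:9][OH:4].C/[N:6]=[CH:2]/c1cccc(C#N)c1>>C[CH:9]=[O:4].C[NH:6][CH2:2]c1cccc(C#N)c1` stand two molecules, and each reacting atom has its neighbours in plain view. In the alcohol, C9 carries a methyl group, the oxygen O4 and the hydrogen H9, and O4 carries H4. In the second molecule, N6 carries a methyl group and is doubly bonded to C2, and C2 carries a benzene ring with a cyano group in the meta position.

Which bonds must change? H9-C9 breaks and O4-H4 breaks, while H9-C2 forms and H4-N6 forms. C9-O4 rises to a double bond and C2-N6 drops to a single bond. As drawn, from left to right, this step is an uncatalysed transfer of two hydrogens from an alcohol to an imine.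

The saddle point of this step and the minima on both sides were optimised at B3LYP-D3(BJ)/def2-SVP. Every other level named here is a single point on those geometries. Three questions stay open. How high is the barrier at each level? What reaction energy does each level assign? How far does each single point stand from the geometry's own level?

From here on, energies are given in electronic energy at B3LYP-D3(BJ)/def2-SVP in the gas phase and a barrier is counted from the separated molecules, unless something else is named. For the saddle point as found, the calculation gives a 20.0 kcal/mol barrier in electronic energy above the separated molecules at B3LYP-D3(BJ)/def2-SVP in the gas phase.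

What do the single points give for this same saddle point? A second functional on the same basis set yields an 18.7 kcal/mol barrier in electronic energy above the separated molecules at PBE0-D3(BJ)/def2-SVP//B3LYP-D3(BJ)/def2-SVP in the gas phase. On a further basis set, that functional shows a 22.7 kcal/mol barrier in electronic energy above the separated molecules at PBE0-D3(BJ)/def2-TZVP//B3LYP-D3(BJ)/def2-SVP in the gas phase. A third functional, again on two basis sets, opens with a 28.1 kcal/mol barrier in electronic energy above the separated molecules at M06-2X/6-31G(d)//B3LYP-D3(BJ)/def2-SVP in the gas phase. Its second basis set brings a 29.9 kcal/mol barrier in electronic energy above the separated molecules at M06-2X/6-311+G(d,p)//B3LYP-D3(BJ)/def2-SVP in the gas phase. A fourth functional closes the series with a 27.4 kcal/mol barrier in electronic energy above the separated molecules at ωB97X-D/6-311+G(d,p)//B3LYP-D3(BJ)/def2-SVP in the gas phase.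

Now the two sides of the drawn reaction. What lies between the relaxed molecules on the left and those on the right? The geometry's own level assigns a -3.3 kcal/mol reaction energy in electronic energy between the separate, relaxed molecules of the two sides at B3LYP-D3(BJ)/def2-SVP in the gas phase. The second functional yields a -4.0 kcal/mol reaction energy in electronic energy between the separate, relaxed molecules of the two sides at PBE0-D3(BJ)/def2-SVP//B3LYP-D3(BJ)/def2-SVP in the gas phase. On its further basis set comes a -2.4 kcal/mol reaction energy in electronic energy between the separate, relaxed molecules of the two sides at PBE0-D3(BJ)/def2-TZVP//B3LYP-D3(BJ)/def2-SVP in the gas phase. The third functional opens with a -3.5 kcal/mol reaction energy in electronic energy between the separate, relaxed molecules of the two sides at M06-2X/6-31G(d)//B3LYP-D3(BJ)/def2-SVP in the gas phase. Its second basis set brings a -2.2 kcal/mol reaction energy in electronic energy between the separate, relaxed molecules of the two sides at M06-2X/6-311+G(d,p)//B3LYP-D3(BJ)/def2-SVP in the gas phase. The fourth functional ends the series with a -4.2 kcal/mol reaction energy in electronic energy between the separate, relaxed molecules of the two sides at ωB97X-D/6-311+G(d,p)//B3LYP-D3(BJ)/def2-SVP in the gas phase.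

What, then, is the shift of each barrier against the geometry's own level? For the second functional, in electronic energy in the gas phase, the change from B3LYP-D3(BJ)/def2-SVP to PBE0-D3(BJ)/def2-SVP//B3LYP-D3(BJ)/def2-SVP lowers the barrier, counted from the separated molecules, by 1.3 kcal/mol. On its further basis set, in electronic energy in the gas phase, the change from B3LYP-D3(BJ)/def2-SVP to PBE0-D3(BJ)/def2-TZVP//B3LYP-D3(BJ)/def2-SVP raises the barrier, counted from the separated molecules, by 2.7 kcal/mol. Turning to the third functional, in electronic energy in the gas phase, the change from B3LYP-D3(BJ)/def2-SVP to M06-2X/6-31G(d)//B3LYP-D3(BJ)/def2-SVP raises the barrier, counted from the separated molecules, by 8.1 kcal/mol. On its second basis set, in electronic energy in the gas phase, the change from B3LYP-D3(BJ)/def2-SVP to M06-2X/6-311+G(d,p)//B3LYP-D3(BJ)/def2-SVP raises the barrier, counted from the separated molecules, by 9.9 kcal/mol. For the fourth functional, in electronic energy in the gas phase, the change from B3LYP-D3(BJ)/def2-SVP to ωB97X-D/6-311+G(d,p)//B3LYP-D3(BJ)/def2-SVP raises the barrier, counted from the separated molecules, by 7.4 kcal/mol.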